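Step to keep on file: `C/[N:5]=[CH:4]/[CH:3]=[C:2](/c1cccc([N+](=O)[O-])c1)[O:1][C:7](C)=O>>C[N:5](/[CH:4]=[CH:3]\[C:2](c1cccc([N+](=O)[O-])c1)=[O:1])[C:7](C)=O`.

The step drawn here, read from left to right, is a 1,5-shift of an acyl group from oxygen to nitrogen.

Left side, groups first. N5 carries a methyl group and is double-bonded to C4, which makes it an imine nitrogen. C4 and C3 each carry one hydrogen, and C3 is double-bonded to C2. C2 carries O1 and a phenyl ring with a nitro group meta to C2. O1 is the ester oxygen of an enol acetate: the C7 bonded to it carries a methyl group and a carbonyl oxygen. O1 and N5 are the two ends of a chain of five atoms, running O1, C2, C3, C4, N5.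

Right side. N5 is now an amide nitrogen with three carbon neighbours: its methyl carbon, C4 and C7. C7 keeps the acetyl group intact, with its methyl group and carbonyl oxygen, and its single bond to the chain now ends at N5. O1 is a ketone oxygen on C2, which makes the right-hand molecule an aryl ketone as well as an amide. C4 bears N5, C3 bears C2, and the two are joined by a double bond.

Bonds: N5-C7 is the new one, and O1-C7 is gone. Along the chain, N5-C4 drops to a single bond, C4-C3 rises to a double bond, C3-C2 drops to a single bond, and C2-O1 rises to a double bond.

Each reaction energy is taken between the reactant and the product, each at its lowest located minimum; all energies are electronic energies in the gas phase; both levels are run on one set of geometries, from B3LYP-D3(BJ)/def2-SVP.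

The reaction energy of this step is -11.1 kcal/mol at B3LYP/def2-SVP, -12.3 kcal/mol at B3LYP-D3(BJ)/def2-SVP; the shift is -1.2 kcal/mol.

Within the class, over 156 counted steps, the shift has a median of -2.9 kcal/mol, eight of ten from -5.6 kcal/mol to -1.0 kcal/mol; this step, one of those counted, lies inside that span.

On a further step of the class, its reaction energy at B3LYP/def2-SVP less 2.9 kcal/mol stands for the one at B3LYP-D3(BJ)/def2-SVP, give or take 2.7 kcal/mol (how far the span above reaches from its median); the margin is on the shift between the two levels alone, not on how accurate either level is.

For this step the rule yields -11.1 kcal/mol less 2.9 kcal/mol, that is -14.0 kcal/mol; at B3LYP-D3(BJ)/def2-SVP the calculation gives -12.3 kcal/mol; 1.7 kcal/mol apart, inside the margin.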